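The exam question: follow the step `O=[c:1]1[o:3][c:5](-c2ccc(-c3ccncc3)cc2)[n:6][s:9]1>>O=[C:1]=[O:3].c1cc(-c2ccc([C:5]#[N+:6][S-:9])cc2)ccn1` along its path, and state where the barrier lies and in which sequence the bonds change.

Two bonds have to break, C5-O3 and S9-C1, and no bond has to be made between atoms that were apart. The reactant `O=[c:1]1[o:3][c:5](-c2ccc(-c3ccncc3)cc2)[n:6][s:9]1` holds a five-membered ring. Going round it one meets C1, O3, C5, N6 and S9, and S9 closes back onto C1. C1 carries the exocyclic oxygen of the carbonyl group, and C5 carries a phenyl ring that bears a pyridine ring at its para position. Breaking C5-O3 and S9-C1 leaves two fragments. C1 keeps O3 and the carbonyl oxygen; C5 keeps N6, and N6 keeps S9. The fragment with C1 is carbon dioxide, `O=[C:1]=[O:3]`. In that molecule C1-O3 rises to a double bond. The other fragment, with the two aryl rings, is `[S-:9][N+:6]#[C:5]c1ccc(-c2ccncc2)cc1`, drawn with a triple bond C5-N6, a formal positive charge on N6 and a formal negative charge on S9.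

As drawn, from left to right, this step is a loss of carbon dioxide from a 1,3,4-oxathiazol-2-one to a nitrile sulfide.

The progress of a bond has to be put in numbers, and here by bond order is meant the Wiberg bond order in the IAO basis. Energies need a reference too: barriers are counted from the minimum at the reactant end of the path; unless something else is named they are given in electronic energy, in the gas phase, at B3LYP-D3(BJ)/def2-SVP.

Along the path, the bonds to read are C5-O3 and S9-C1. At 2% of the stretch of the path in which the bonds change the electronic energy at B3LYP-D3(BJ)/def2-SVP in the gas phase is 6.0 kcal/mol above the minimum at the reactant end of the path, with C5-O3 at 1.45 Å (bond order 0.96), S9-C1 at 1.85 Å (0.97).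

Where does the transition state lie? The transition state lies at 49% of the stretch of the path in which the bonds change, and judged by how far the bond changes have come, the transition state is late. How high does the path stand at that saddle point? The calculation gives a barrier of 34.0 kcal/mol in electronic energy above the minimum at the reactant end of the path at B3LYP-D3(BJ)/def2-SVP in the gas phase. Beside it stands a barrier of 41.9 kcal/mol in electronic energy above the minimum at the reactant end of the path at ωB97M-V/def2-TZVP//B3LYP-D3(BJ)/def2-SVP in the gas phase.

Do C5-O3 and S9-C1 break together or one after the other? Along the path C5-O3 changes before S9-C1. C5-O3 and S9-C1 can each be placed on that stretch. C5-O3 reaches half of its change at 33% of the stretch of the path in which the bonds change, and S9-C1 reaches half of its change at 48% of that stretch. C5-O3 is further along than S9-C1 at the transition state.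

Once more the bonds to read are C5-O3 and S9-C1, now on the product side of the transition state. At 74% of the stretch of the path in which the bonds change the electronic energy at B3LYP-D3(BJ)/def2-SVP in the gas phase is 28.0 kcal/mol above the minimum at the reactant end of the path, with C5-O3 at 2.29 Å (bond order 0.07), S9-C1 at 2.46 Å (0.25).

At 74% of that stretch the path is not yet at its end: the energy there lies 19.5 kcal/mol above the minimum at the product end of the path. The step shows a reaction energy in electronic energy between the minima at the two ends of the path at B3LYP-D3(BJ)/def2-SVP in the gas phase that comes to 8.5 kcal/mol. On the same geometries the more reliable ωB97M-V/def2-TZVP gives this step a reaction energy of +17.7 kcal/mol.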